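Bonds to make and break in `Cl[C:9]#[N+:3][O-:7].COC(=O)[C:6]#[C:2]C(C)(C)C>>COC(=O)[c:6]1[o:7][n:3][c:9](Cl)[c:2]1C(C)(C)C`: C9-C2 forms and O7-C6 forms. The other three bonds at stake are N3-O7, C9-N3 and C2-C6, and all three stand in the product as ring bonds.

Left side, one partner at a time. `[O-:7][N+:3]#[C:9]Cl` is a nitrile oxide: a chain of chlorine, C9, N3 and O7, with C9-N3 drawn as a triple bond, a formal plus charge on N3 and a formal minus charge on O7. `COC(=O)[C:6]#[C:2]C(C)(C)C` is an alkyne with C2-C6 drawn as a triple bond; C6 carries the methyl ester group and C2 carries the tert-butyl group. Note to self: keep track of which end goes where. Each end of the three-atom unit has to meet one end of the two-atom unit, and the drawn product pairs O7 with the ester-bearing C6 and C9 with the tert-butyl-bearing C2. The opposite pairing belongs to another isomer and stays outside these notes.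

Now the right side. `COC(=O)[c:6]1[o:7][n:3][c:9](Cl)[c:2]1C(C)(C)C` has a five-membered ring, and walking round it gives O7, N3, C9, C2, C6, then back to O7. Chlorine is still on C9, the tert-butyl group on C2 and the ester group on C6. Every atom of both partners ends up in this one molecule, and the formal charges of the left side are gone from the drawing. In the calculation, the reacting atoms at the transition state form a ring of five atoms.

How high is the barrier for this step? Energies are electronic, at B3LYP-D3(BJ)/def2-SVP; the barrier is counted from the complex of the two partners; each number in a solvent rests on single points at the gas-phase geometries and is set against the gas phase; 0.5 kcal/mol or less counts as about the same. For this step the calculation gives a barrier of 14.9 kcal/mol in the gas phase. The conductor-like model raises the barrier by 1.1 kcal/mol in acetonitrile and raises it by 0.5 kcal/mol in toluene: the second counts as about the same as in the gas phase. C9 and O7 are the two ends of the nitrile oxide unit, and C2 and C6 are the two ends of the alkyne unit. SMD raises the barrier by 1.0 kcal/mol in acetonitrile and raises it by 0.7 kcal/mol in toluene. For each solvent the two continuum models, the conductor-like one and SMD, give barriers within 0.5 kcal/mol of each other. The ester group on C6 and the tert-butyl group on C2 stand outside the set of reacting atoms. The charges are IAO charges. The labelled atoms are C9, N3 and O7 of the nitrile oxide and C2 and C6 of the alkyne, and the bonds that change at them are the new bonds C9-C2 and O7-C6 and the existing bonds N3-O7, C9-N3 and C2-C6, which change in order. The labelled atoms bear 0.23 e less charge, whatever its sign, at the transition state than at the reactant end of the path. Of every 100 steps computed alike whose labelled atoms bear over 0.10 e less charge, signs aside, at the transition state, acetonitrile in the conductor-like model lowers the barrier in 31, leaves it about the same in 36 and raises it in 33: this step is one of the 33 with the higher barrier; in SMD acetonitrile raises this step's barrier.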